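Reading the drawing for what sits at the reacting atoms: `CC[N:4](/[CH:8]=[N:5]/C1CCC1)[C:9](C)=O>>CC/[N:4]=[CH:8]/[N:5](C1CCC1)[C:9](C)=O`. The step drawn here, read from left to right, is a 1,3-shift of an acyl group between the two nitrogens of an amidine. Notes for later, starting on the left side. N4 carries three groups through single bonds: an ethyl group, the acetyl group through its carbonyl carbon C9, and the amidine carbon C8. C8 bears one hydrogen and a double bond to N5. N5 carries the cyclobutyl group, attached through a ring carbon, and no acyl group. C9 bears a methyl group and the carbonyl oxygen. The cyclobutyl group is a ring of four carbons. Now the bond changes. C9-N4 breaks, and C9-N5 forms, a new bond from the acetyl carbon to the nitrogen that held the double bond. N4-C8 rises to a double bond. C8-N5 drops to a single bond. In the product N5 is the nitrogen with three groups, cyclobutyl, acetyl and C8, while N4 bears the ethyl group and its double bond to C8. One level throughout, B3LYP-D3(BJ)/def2-SVP, gas phase, geometries and harmonic frequencies included; in this class one molecule passes through the saddle point; each barrier is taken from the reactant at its lowest located minimum. Vibrations keep half a quantum each even at absolute zero: the zero-point energy; its change on the way to the saddle point goes into the barrier. This step's barrier is 40.4 kcal/mol in electronic energy and 38.4 kcal/mol with zero-point energy: a correction of -2.0 kcal/mol. 86 steps of the class are counted: their median correction is -1.8 kcal/mol, and four of five run from -2.1 kcal/mol to -1.4 kcal/mol; this step's correction lies inside that range. Expect a further step's barrier with zero-point energy to be its electronic barrier less 1.8 kcal/mol, with a margin of 0.4 kcal/mol, as in at least four of five counted steps of the class. Here: 40.4 kcal/mol less 1.8 kcal/mol leaves 38.6 kcal/mol, against 38.4 kcal/mol computed: 0.2 kcal/mol apart, inside the margin.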